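`C[Si](C)(C)C[N:1]=[N+:7]=[N-:5].C[C:8]#[CH:6]`

The ring to watch holds five reacting atoms at the saddle point, N1, N7, N5, C8 and C6, and they come from this reaction: `C[Si](C)(C)C[N:1]=[N+:7]=[N-:5].C[C:8]#[CH:6]>>C[Si](C)(C)C[n:1]1[n:7][n:5][c:8](C)[cH:6]1`. The step drawn here, read from left to right, is a 1,3-dipolar cycloaddition of an azide to an alkyne.

Start with what the drawing tells a chemist. In `C[Si](C)(C)C[N:1]=[N+:7]=[N-:5]` the azide chain runs N1, N7, N5, and N1 carries the trimethylsilylmethyl group. In `C[C:8]#[CH:6]` the triple bond joins C8, which carries the methyl group, to C6, which carries a hydrogen. Two bonds form, N1-C6 and N5-C8. The drawn product `C[c:8]1[cH:6][n:1](C[Si](C)(C)C)[n:7][n:5]1` has a five-membered ring, with the methyl group on C8 and the trimethylsilylmethyl group on N1.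

The saddle point and the minima on both sides were optimised at B3LYP-D3(BJ)/def2-SVP, and every other level here is a single point on those geometries. When a barrier reaches my desk, I ask which level it comes from. How high is the barrier to closing these two bonds? How much does that number differ from level to level? And what does the reaction energy come to at each of them?

The level is B3LYP-D3(BJ)/def2-SVP in the gas phase, the energies are given in electronic energy and a barrier is counted from the separated molecules, unless something else is named. Now the single points, one functional after another, each held against the geometry's own level.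

Going from B3LYP-D3(BJ)/def2-SVP to B3LYP/6-31G(d)//B3LYP-D3(BJ)/def2-SVP, in electronic energy in the gas phase, raises the barrier, counted from the separated molecules, by 3.8 kcal/mol. Next comes a second functional, on the basis set of the geometry's own level. Going from B3LYP-D3(BJ)/def2-SVP to PBE0-D3(BJ)/def2-SVP//B3LYP-D3(BJ)/def2-SVP, in electronic energy in the gas phase, moves the barrier, counted from the separated molecules, by 0.3 kcal/mol: the two values count as about the same. A third functional arrives with another basis set. Going from B3LYP-D3(BJ)/def2-SVP to M06-2X/def2-TZVP//B3LYP-D3(BJ)/def2-SVP, in electronic energy in the gas phase, raises the barrier, counted from the separated molecules, by 7.8 kcal/mol.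

Those are the shifts, and a synthetic chemist still wants the barriers themselves, in the same order. The geometry's own level has a 14.4 kcal/mol barrier at B3LYP-D3(BJ)/def2-SVP in the gas phase, in electronic energy, above the separated molecules. The first single point brings an 18.2 kcal/mol barrier at B3LYP/6-31G(d)//B3LYP-D3(BJ)/def2-SVP in the gas phase, in electronic energy, above the separated molecules. Then comes a 14.1 kcal/mol barrier at PBE0-D3(BJ)/def2-SVP//B3LYP-D3(BJ)/def2-SVP in the gas phase, in electronic energy, above the separated molecules. The third single point carries a 22.2 kcal/mol barrier at M06-2X/def2-TZVP//B3LYP-D3(BJ)/def2-SVP in the gas phase, in electronic energy, above the separated molecules.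

Now the two ends of the step, the finished ring product set against the azide and the alkyne. The geometry's own level has a reaction energy of -76.1 kcal/mol at B3LYP-D3(BJ)/def2-SVP in the gas phase, in electronic energy, between the separate, relaxed molecules of the two sides. The first single point brings a reaction energy of -72.2 kcal/mol at B3LYP/6-31G(d)//B3LYP-D3(BJ)/def2-SVP in the gas phase, in electronic energy, between the separate, relaxed molecules of the two sides. Then comes a reaction energy of -85.6 kcal/mol at PBE0-D3(BJ)/def2-SVP//B3LYP-D3(BJ)/def2-SVP in the gas phase, in electronic energy, between the separate, relaxed molecules of the two sides. The third single point carries a reaction energy of -73.0 kcal/mol at M06-2X/def2-TZVP//B3LYP-D3(BJ)/def2-SVP in the gas phase, in electronic energy, between the separate, relaxed molecules of the two sides.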